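`C=[C:2](N)[O:4][N:7]=[CH2:5]`

C2, the reacting carbon, carries an amino group and a double bond to a methylene carbon, and its third neighbour is O4; N7, the reacting nitrogen, is joined to O4 on one side and by a double bond to the methylene carbon C5 on the other. The step as drawn is `C=[C:2](N)[O:4][N:7]=[CH2:5]>>C=[C:2](N)[N+:7]([O-:4])=[CH2:5]`. In this step, as in every member of its class, a carbon-nitrogen bond forms and a carbon-oxygen bond breaks; the members are steps that start from one molecule, all from two public data sets and recomputed here. Of a structure only the changing bonds, and which of them have an atom in common, decide on membership; 10 non-hydrogen atoms is the largest member's size. The reactant is an oxime ether, an uncharged open chain of six non-hydrogen atoms with O4 as the single-bonded link between C2 and N7. Neither C2 nor N7 bears a hydrogen, and C5 bears two. The atoms C2 and N7 have no bond to each other in the reactant; they stand one atom apart, with O4 between them. In the step, C2-O4 breaks and C2-N7 forms, and the new bond joins those two neighbours of O4. The product is a nitrone, uncharged overall and with two formal charges: N7 now bears C2, O4 and the double bond to C5, and with them a formal positive charge, while O4, bonded to N7 alone, bears a formal negative charge. In this class one molecule passes through the saddle point; its barriers here are measured from the minimum at the reactant end of the path, at B3LYP-D3(BJ)/def2-SVP, on that level's own geometries and harmonic frequencies, the gas ideal at 1 atm, 298.15 K. Zero-point energy, thermal enthalpy and entropy all change on the way up; the first two changes, and minus the temperature times the third, make the electronic barrier a free energy of activation. This step's barrier: 61.6 kcal/mol in electronic energy, 59.4 kcal/mol in free energy; the correction is -2.2 kcal/mol. The class is counted over 111 steps: their median correction is -1.6 kcal/mol, and four in five of them fall between -2.4 kcal/mol and -0.5 kcal/mol; the step told here lies inside that range. Taking 1.6 kcal/mol off the electronic barrier of each of these steps gave the one in free energy to within 1.1 kcal/mol in at least four cases in five: the margin to keep. The rule's answer for this step is 60.0 kcal/mol, the calculated barrier 59.4 kcal/mol; they part by 0.6 kcal/mol: inside the margin.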